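The path starts at its reactant end, before any bond has started to change, with two ketene molecules, each still intact. The reaction as drawn is `CO[CH:8]=[C:4]=O.CC(C)C=[C:6]=[O:1]>>CO[C@H:8]1[C:4](=O)[O:1]/[C:6]1=C\C(C)C`.

As drawn, from left to right, this step is a [2+2] cycloaddition of two ketenes to a 4-alkylidene beta-lactone (the diketene type).

One ketene, `CO[CH:8]=[C:4]=O`, is methoxyketene. Its chain of cumulated double bonds runs from the terminal carbon C8 through the middle carbon C4 to an unlabelled oxygen. C8 carries one hydrogen and a methoxy group, attached through the methoxy oxygen, so a reacting carbon bears a substituent directly. C4 has its two double bonds and carries no group of its own. The other ketene, `CC(C)C=[C:6]=[O:1]`, is isopropylketene. Here the chain runs from an unlabelled terminal carbon through the middle carbon C6 to the oxygen O1. That terminal carbon carries one hydrogen and an isopropyl group, and it takes no new bond in this step. C6 and O1 carry no group of their own, so the isopropyl group stands one carbon away from C6.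

The product is `CO[C@H:8]1[C:4](=O)[O:1]/[C:6]1=C\C(C)C`. Its ring has four atoms, and going round it one meets C8, C4, O1 and C6, with C6 joined back to C8. Two bonds form. The new bond C8-C6 links the substituted terminal carbon of methoxyketene to the middle carbon of isopropylketene. The new bond C4-O1 links the middle carbon of methoxyketene to the oxygen of isopropylketene. In the same step C8-C4 drops to a single bond, and C6-O1 drops to a single bond.

The remaining double bonds of the two ketenes survive in new positions. C4 keeps its double bond to the unlabelled oxygen and is now a ring carbonyl carbon, bound to O1, so the ring holds an ester group. C6 keeps its double bond to the unlabelled carbon, and that double bond now lies outside the ring. O1 is now the ring oxygen, bound to C4 and C6. C8 is now a saturated ring carbon with four different attachments, and the product is drawn with a defined configuration there and a defined geometry at the exocyclic double bond. The isopropyl group stays on the outer carbon of that double bond, and the methoxy group stays on C8.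

Energies are electronic, at B3LYP-D3(BJ)/def2-SVP in the gas phase, counted from the complex of the two partners; how far a bond has come means the share made of its change in Wiberg bond order between the path's two ends. This step's barrier is 16.8 kcal/mol and its reaction energy -34.1 kcal/mol. At the saddle point C8-C6 measures 1.95 Å (bond order 0.40) and C4-O1 measures 2.39 Å (bond order 0.13). On the mean the two forming bonds have come 27% of their way at the saddle point; the 251 steps of its class computed alike show a median of 33%, eight of ten between 26% and 44%: this step lies at the lower edge of that span, within a point of its end. Halved at the median of their reaction energies, -30.8 kcal/mol, these steps show a median of 28% at the saddle points of the more downhill half and of 39% in the other half: in this class the bonds have come less far at the saddle points of the more downhill steps; this step is of the more downhill half. Three classes, computed alike and ordered by their median reaction energies, each with that median and, behind it, the median of how far the bonds have come at its saddle points: 166 steps of the kind a 1,3-dipolar cycloaddition of a nitrile ylide to an alkene: -61.9 kcal/mol, 23%; this step's own class, 251 steps: -30.8 kcal/mol, 33%; 409 steps of the kind a retro-hetero-Diels-Alder loss of carbon dioxide from a 3,6-dihydro-2-pyranone to a diene: -0.4 kcal/mol, 53%. Of every 100 steps of this step's class 97 have the bond in C8-C6's place further along at the saddle point, 0 the one in C4-O1's place, and in 3 the two are level or no call can be made; in this step C8-C6 is the further along. Eight of ten or more of the steps of this step's class keep within 11 points of its median; allow for as much on a next step of the class; less far the more downhill that next step is. At the more reliable ωB97M-V/def2-TZVP the median reaction energy for the 1,3-dipolar cycloaddition of a nitrile ylide to an alkene would be about -70 kcal/mol in place of -61.9 kcal/mol.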